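Look first at what is drawn. In the nitrile oxide `[O-:4][N+:6]#[C:2]c1ccccc1F`, C2 carries a phenyl ring with a fluorine on the ring carbon next to the point of attachment, and C2 is joined to N6, which bears O4. In the alkene `[CH2:5]=[C:7](C)C`, the double bond joins C5, a methylene end, to C7, which carries two methyl groups.

What has to be settled about the fork? The two ends of one molecule can meet the two ends of the other in two ways. On the path named substituted carbon at carbon, `Fc1ccccc1[C:2]#[N+:6][O-:4].C[C:7](C)=[CH2:5]>>C[C:7]1(C)[C:2](c2ccccc2F)=[N:6][O:4][CH2:5]1`, C2-C7 forms and O4-C5 forms, and the carbon with the two methyl groups ends up bonded to the carbon with the aryl group. On the path named substituted carbon at oxygen, `Fc1ccccc1[C:2]#[N+:6][O-:4].C[C:7](C)=[CH2:5]>>C[C:7]1(C)[O:4][N:6]=[C:2](c2ccccc2F)[CH2:5]1`, C2-C5 forms and O4-C7 forms, and the carbon with the two methyl groups ends up bonded to oxygen. On either path C5-C7 drops to a single bond and C2-N6 drops from a triple to a double bond. In each case the reacting atoms form a ring of five atoms at the transition state. The drawing settles all of this and leaves the energies open.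

Which orientation should have the lower barrier? The forecaster reasoned that the carbon end of the nitrile oxide would be the more reactive end. The forecaster reasoned that C5 would have the larger orbital coefficient in the alkene. The forecaster reasoned that pairing the large coefficients would put C2 on C5 and O4 on C7. The forecaster argued that a bond from the aryl-bearing C2 to the dimethyl carbon C7 would press two heavily substituted centres together. The forecaster thought that the small oxygen end would tolerate C7 far better. The forecaster expected that the substituted carbon at oxygen path would have the clearly lower barrier. It also guessed a definite size for the gap between the two paths.

What follows is electronic energy at ωB97M-V/def2-TZVP on geometries from B3LYP-D3(BJ)/def2-SVP in the gas phase wherever nothing else is named, with each barrier counted from the separated molecules. On the order of the two paths, the blind forecast that the substituted carbon at oxygen path would have the lower barrier holds: the barrier in electronic energy above the separated molecules at ωB97M-V/def2-TZVP//B3LYP-D3(BJ)/def2-SVP in the gas phase on the substituted carbon at oxygen path, 13.3 kcal/mol, is lower than that on the substituted carbon at carbon path, 17.0 kcal/mol. The blind forecast of 3.5 kcal/mol for the gap by which the substituted carbon at oxygen path would lie below the other, both barriers taken in electronic energy above the separated molecules at ωB97M-V/def2-TZVP//B3LYP-D3(BJ)/def2-SVP in the gas phase, came out 0.2 kcal/mol too small, which counts as a hit.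

Two barriers alone say nothing about the structures behind them. What has to be known next is how far the new bonds have come at each transition state. By bond order is meant the Wiberg bond order in the IAO basis, at B3LYP-D3(BJ)/def2-SVP. C2-C7 has made 31% of its change in bond order at the transition state of the substituted carbon at carbon path, and O4-C5 has made 28% of its change in bond order. Turning to the substituted carbon at oxygen path, C2-C5 has made 30% of its change in bond order at the transition state of the substituted carbon at oxygen path, and O4-C7 has made 20% of its change in bond order.

With both saddle points described, what can be said of the two paths as rivals? The substituted carbon at oxygen path is favoured over the substituted carbon at carbon path, of the paths computed, and the barrier in electronic energy above the separated molecules at ωB97M-V/def2-TZVP//B3LYP-D3(BJ)/def2-SVP in the gas phase of the substituted carbon at oxygen path lies 3.7 kcal/mol below that of the substituted carbon at carbon path.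

Can that gap be traced to how far along each transition state stands? The transition state is early in both paths, and the mean share of their change in bond order that the two forming bonds have made at the transition state of the substituted carbon at carbon path, 30%, and that at the transition state of the substituted carbon at oxygen path, 25%, are about the same. How evenly do the two forming bonds move on each path? The synchronicity at the transition state of the substituted carbon at oxygen path, 0.81, is smaller than that at the transition state of the substituted carbon at carbon path, 0.96.

And what of the products on the two sides of the fork? The reaction energy in electronic energy between the separate, relaxed molecules of the two sides at ωB97M-V/def2-TZVP//B3LYP-D3(BJ)/def2-SVP in the gas phase on the substituted carbon at oxygen path, -52.7 kcal/mol, is lower than that on the substituted carbon at carbon path, -45.9 kcal/mol.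

One more question remains for a sceptic: what do the energies look like at the level used for the geometries? The barrier in electronic energy above the separated molecules at B3LYP-D3(BJ)/def2-SVP in the gas phase on the substituted carbon at carbon path, 12.8 kcal/mol, is higher than that on the substituted carbon at oxygen path, 8.6 kcal/mol.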